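The bonds to be made and broken in `CCC[C:3]1([N+:2](=[O:9])[O-:7])CCCC[CH2:4]1>>CCC[C:3]1=[CH:4]CCCC1.[N:2](=[O:9])[OH:7]` are H4-O7, which forms, and H4-C4 and C3-N2, which break. As drawn, from left to right, this step is a five-centre loss of nitrous acid from a nitroalkane. The reactant, `CCC[C:3]1([N+:2](=[O:9])[O-:7])CCCC[CH2:4]1`, is a cyclohexane ring with two substituents on the ring carbon C3: a propyl chain and a nitro group attached through N2. C3 bears no hydrogen, and H4 stands on the neighbouring ring carbon C4, a methylene carbon. In the nitro group, N2 carries a formal positive charge, with a double bond to O9 and a single bond to O7, and O7 carries the formal negative charge. The step gives two products. The first, `CCC[C:3]1=[CH:4]CCCC1`, is a cyclohexene: C4-C3 rises to a double bond, C3 now bears the propyl chain as its one substituent outside the ring, and C4 bears one hydrogen. The second, `[O:9]=[N:2][OH:7]`, is nitrous acid, in which O7 now bears the former H4 and N2 and O7 carry no formal charge. Geometries from B3LYP-D3(BJ)/def2-SVP; on them electronic energies in the gas phase, barriers from the reactant at its lowest located minimum. This step's barrier reads 43.6 kcal/mol at B3LYP/def2-SVP and 45.1 kcal/mol at B3LYP-D3(BJ)/def2-SVP, a move by +1.5 kcal/mol. In its class, 94 steps computed alike, the same change comes to +0.4 kcal/mol in the median and to between -0.3 kcal/mol and +1.1 kcal/mol in eight of ten: this step lies over the upper end of that span. Between B3LYP/def2-SVP and B3LYP-D3(BJ)/def2-SVP the class's median move is small, +0.4 kcal/mol: on a next step of this class computed alike it is the allowance that counts: 0.7 kcal/mol around the barrier at B3LYP/def2-SVP with the median added, as in eight of ten or more of these steps. The bare distance between this step's two barriers is 1.5 kcal/mol; the median puts the sum at 44.0 kcal/mol, a distance of 1.1 kcal/mol: outside the allowance. The 94 steps counted do not include this step.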